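`C/[N:2]=[C:7](\c1ccc(C2CC2)cc1)[N:9]=[N+:3]=[N-:6]`

Which bonds change in the step drawn below, how far does its barrier move between two kinds of calculation, and where does that move stand among the steps of its class? A methyl group sits on N2 and a phenyl ring sits on C7, and that ring carries a cyclopropyl group para to C7, as the reaction shows: `C/[N:2]=[C:7](\c1ccc(C2CC2)cc1)[N:9]=[N+:3]=[N-:6]>>C[n:2]1[c:7](-c2ccc(C3CC3)cc2)[n:9][n:3][n:6]1`. The step drawn here, read from left to right, is an azide-tetrazole ring closure. The reactant is an imidoyl azide with no net charge. N2 is an imine nitrogen, joined to C7 by a double bond and to the methyl carbon by a single bond. C7 has three neighbours: N2, the phenyl ring and N9, the inner nitrogen of the azide group. The azide group runs from N9 through N3 to N6, with double bonds between neighbouring nitrogens, a formal positive charge on N3 and a formal negative charge on N6. The reacting atoms thus make up a chain of five, with N2 at one end and N6 at the other. The one bond that forms is N2-N6, and it closes this chain. N2-C7 and N9-N3 drop to single bonds, and C7-N9 gains double-bond character. New in the product is a five-membered tetrazole ring of four nitrogens and one carbon, free of formal charges, in which N2 bears the methyl group, C7 and N6, and C7 bears the phenyl ring, N2 and N9. On geometries from B3LYP-D3(BJ)/def2-SVP throughout: electronic energies in the gas phase, with barriers from the reactant at its lowest located minimum. Between M06-2X/def2-TZVP and ωB97M-V/def2-TZVP this step's barrier moves by -2.9 kcal/mol: from 16.6 kcal/mol to 13.7 kcal/mol. The moves of 430 steps computed alike in its class have the median -3.4 kcal/mol; eight of ten moves range from -3.6 kcal/mol to -2.9 kcal/mol: this step lies at the upper edge of that span. An estimate for a next step of the class computed alike: its barrier at M06-2X/def2-TZVP and the class's median on top, 0.5 kcal/mol either way, for the barrier at ωB97M-V/def2-TZVP; eight of ten or more of the counted steps bear that out. Left as it stands, this step's 16.6 kcal/mol at M06-2X/def2-TZVP lies 2.9 kcal/mol from its barrier at ωB97M-V/def2-TZVP; once the median is added the distance is 0.5 kcal/mol (the sum: 13.2 kcal/mol): within the allowance. The 430 steps counted include this step.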